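A: The forecaster thought of a three-membered ring that should open readily. The reactant is `N[C:2]1(N)[C:3](=O)[C@@H:5]1O`: a ring of C2, C3 and C5, with two amino groups on C2, the carbonyl oxygen on C3, and a hydroxyl group and H5 on C5.

B: And the product?

A: `N[C:2](N)=[C:5](O)[CH:3]=O`, one open-chain molecule. Between the two pictures C2-C3 breaks, C5-H5 breaks and C3-H5 forms. As drawn, C5-C2 rises to a double bond. The reacting atoms C2, C3, C5 and H5 make a ring of four atoms at the saddle point.

B: What did the forecaster make of the substituents?

A: The forecaster reasoned that the two amino groups would share the positive charge growing on C2 as C2-C3 stretched. It reasoned that the carbonyl oxygen would take up the electron density left on C3, and that C3 would then pull H5 over from C5. The hydroxyl group was thought to steady C5 while the hydrogen left.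

B: And the energetics?

A: The forecaster expected a product well below the reactant, since the ring opens and a conjugated chain results. With such a driving force and such help from the amino groups, it expected a transition state that would be early. The forecaster pictured C2-C3 stretched well beyond a single bond but not severed, and it pictured a hydrogen that should have only begun to leave C5. The forecaster concluded that the barrier should be moderate, because a hydrogen shift between neighbouring carbons would still cost something.

B: Then the geometry of the saddle point. Where do the three bonds stand?

A: The calculation gives C5-H5 at 1.52 Å and C2-C3 at 1.75 Å and C3-H5 at 1.30 Å at the transition state.

B: What do bond orders mean here?

A: For what comes next, the charges are IAO charges and the bond orders are of Wiberg's kind, in the IAO basis, at B3LYP-D3(BJ)/def2-SVP on the data set's geometries. At the saddle point the calculation gives a bond order of 0.33 for C5-H5 at the transition state, a bond order of 0.58 for C2-C3 and a bond order of 0.46 for C3-H5.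

B: Which of the two breaking bonds keeps the greater bond order?

A: On that pair: the bond order of C2-C3 at the transition state, 0.58, is larger than that of C5-H5, 0.33. As shares of the change between reactant and product: C5-H5 stands at 65% of its change in bond order at the transition state, and C2-C3 stands at 37% of its change in bond order.

B: And the forming bond, and the average?

A: For the new bond to hydrogen, C3-H5 stands at 51% of its change in bond order. Over the set, the three forming and breaking bonds have made 51% of their change in bond order on average. The calculation also gives a bond order of 1.00 for C5-C2.

B: Does much charge sit on the reacting atoms?

A: The calculation gives a charge of 0.19 e on C2 and a charge of 0.20 e on C3. The hydrogen carries a charge of 0.12 e on H5.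

B: Now the energies. By which convention?

A: In what we quote, energies are given in electronic energy at B3LYP-D3/TZVP in the gas phase, unless something else is named, and a barrier is counted from the reactant as the data set optimised it on its own. The energies are the RGD1 data set's own, at B3LYP-D3/TZVP; the set assigned the saddle point to this reaction with a trained classifier and reports no path followed from it at a DFT level; bond orders and charges are ours, at B3LYP-D3(BJ)/def2-SVP on the data set's geometries. The data set lists this step in the opposite direction: the side told here as the reactant is the one that it lists as the product, and the barrier told here is counted from the data set's own energies of the saddle point and of that side.

B: How high is the barrier?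

A: The calculation gives a barrier in electronic energy at B3LYP-D3/TZVP in the gas phase (above the reactant as the data set optimised it on its own) that comes to 53.4 kcal/mol.

B: And the two sides against each other?

A: The calculation gives a reaction energy in electronic energy at B3LYP-D3/TZVP in the gas phase (between the molecules of the two sides, each as the data set optimised it on its own) that comes to -46.8 kcal/mol. For the way back it gives a 100.2 kcal/mol reverse barrier in electronic energy at B3LYP-D3/TZVP in the gas phase (above the product as the data set optimised it on its own).

B: Then item by item. The barrier?

A: On the barrier: the blind forecast of 24.0 kcal/mol for the barrier in electronic energy at B3LYP-D3/TZVP in the gas phase (above the reactant as the data set optimised it on its own) was 29.4 kcal/mol too low.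

B: The position of the saddle point?

A: On its position: the blind forecast that the transition state would be early does not hold: the saddle point is central.

B: The bond from C5 to the hydrogen?

A: On that length: the blind forecast of 1.30 Å for C5-H5 at the transition state was 0.22 Å too short.

B: And the ring bond?

A: On that length: the forecast of 2.10 Å for C2-C3 was 0.35 Å too long.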